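`CS[c:4]1o[cH:9][cH:8][cH:2]1.c1coc(C[CH:5]=[O:3])c1`

One group separates the two reactions: the methylene carbon bonded to the aldehyde carbon C5 carries a 2-furyl group in one member and a methoxycarbonyloxy group in the other. Both aldehydes meet the same sulfur-bearing furan, `CSc1ccco1`. The 2-furyl member runs as `CS[c:4]1o[cH:9][cH:8][cH:2]1.c1coc(C[CH:5]=[O:3])c1>>CS[C@:4]12O[C@H:9]([CH:8]=[CH:2]1)[O:3][C@@H:5]2Cc1ccco1`; the methoxycarbonyloxy member starts from the aldehyde `COC(=O)OC[CH:5]=[O:3]` and ends in `COC(=O)OC[C@@H:5]1[O:3][C@@H:9]2[CH:8]=[CH:2][C@@:4]1(SC)O2`. In each, two bonds form: C4-C5, from the ring carbon that bears the sulfur to the aldehyde carbon, and C9-O3, from the ring carbon on the other side of the ring oxygen to the aldehyde oxygen. C2-C8 rises to a double bond, while C4-C2, C8-C9 and C5-O3 each drop to a single bond. The changed group stands on none of the reacting atoms: its methylene carbon lies next to C5, an atom that gains a bond.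

What does a change at this position do to the barrier? Does anything alter at C5, and does the other new bond, at O3, respond as well? Where does each step end?

The setting, unless another is named: electronic energy, ωB97M-V/def2-TZVP//B3LYP-D3(BJ)/def2-SVP, the gas phase, with a barrier measured from the separated molecules. For the barrier, from the 2-furyl member to the methoxycarbonyloxy member the barrier in electronic energy above the separated molecules at ωB97M-V/def2-TZVP//B3LYP-D3(BJ)/def2-SVP in the gas phase goes down by 1.3 kcal/mol, from 21.6 kcal/mol to 20.3 kcal/mol.

Now the two transition states, in each of which the reacting atoms form a ring of six atoms, endo. The charges are IAO charges and the bond orders are of Wiberg's kind, in the IAO basis, at B3LYP-D3(BJ)/def2-SVP. The forming bond C4-C5 comes to the reacting atom next to the changed position, so the question to begin with is what charge sits on C5. The calculation places 0.13 e on C5 at the transition state of the 2-furyl member, and it places 0.11 e on C5 at the transition state of the methoxycarbonyloxy member.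

C9-O3 closes the ring at its other end. How do the two members compare at O3 and C9, in the progress of the two new bonds, and in how evenly these bonds change? On these points, the two members are about the same in the mean share of their change in bond order that the two forming bonds have made, the charge on C4, the charge on C9, the charge on O3 and the synchronicity, all at the transition state. As for the position along the path, the transition state is central in both members.

Each step then ends in its bicyclic product. For these end points, the reaction energy in electronic energy between the separate, relaxed molecules of the two sides at ωB97M-V/def2-TZVP//B3LYP-D3(BJ)/def2-SVP in the gas phase for the 2-furyl member, -1.1 kcal/mol, is higher than that for the methoxycarbonyloxy member, -2.5 kcal/mol.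

Finally, on the barrier, the barrier in electronic energy above the separated molecules at B3LYP-D3(BJ)/def2-SVP in the gas phase for the methoxycarbonyloxy member, 17.6 kcal/mol, is lower than that for the 2-furyl member, 20.0 kcal/mol.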